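Question: how does the azine `CC(C)=NN=C(N)N` close to the four-membered ring `CC1(C)N=NC1(N)N`, where on the path does the transition state lie, and how high is the barrier?

Start with the labelled reactant, `C[C:3](C)=[N:2][N:1]=[C:5](N)N`. C3 carries two methyl groups and is double-bonded to N2. C5 carries two amino groups and is double-bonded to N1. The two nitrogen atoms are joined by a single bond, so the four reacting atoms make an open chain with C3 and C5 at its ends. In the product, `C[C:3]1(C)[N:2]=[N:1][C:5]1(N)N`, these ends are bonded to each other. C5-C3 forms and closes a ring of four atoms. C5-N1 drops to a single bond, C3-N2 drops to a single bond, and N1-N2 rises to a double bond. No bond is broken outright.

What would one expect from the drawings alone? The forecaster reasoned that two pi bonds would be turned into one sigma bond and one pi bond in a single motion, so it expected a single transition state with no intermediate and no second phase. The forecaster argued that the closure should cost energy, since the conjugated chain with its amino groups on C5 would be given up for a small ring holding a nitrogen-nitrogen double bond. From this the forecaster inferred that the transition state should sit towards the product end, with the ring close to made. For the height, the forecaster judged that the parent all-carbon closure would already be demanding and that the loss of conjugation should add to it, while it thought that polarisation by the amino groups might give a partial offset.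

Now the path itself. Two conventions come in here: bond orders are Wiberg bond orders in the IAO basis and charges are IAO charges, and what follows is electronic energy at B3LYP-D3(BJ)/def2-SVP in the gas phase wherever nothing else is named, with each barrier counted from the minimum at the reactant end of the path.

The thing to watch throughout is the distance between the two chain ends. At the top of the profile, at 35% of the stretch of the path in which the bonds change the electronic energy at B3LYP-D3(BJ)/def2-SVP in the gas phase is 65.4 kcal/mol above the minimum at the reactant end of the path, with C5-C3 at 2.10 Å (bond order 0.42). The calculation gives a 65.4 kcal/mol barrier in electronic energy above the minimum at the reactant end of the path at B3LYP-D3(BJ)/def2-SVP in the gas phase. Beside it the calculation gives a 63.4 kcal/mol barrier in electronic energy above the minimum at the reactant end of the path at ωB97M-V/def2-TZVP//B3LYP-D3(BJ)/def2-SVP in the gas phase. On the height, the blind forecast of 48.0 kcal/mol for the barrier in electronic energy above the minimum at the reactant end of the path at B3LYP-D3(BJ)/def2-SVP in the gas phase came out 17.4 kcal/mol too low.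

Where does this top lie when the bond changes are the yardstick? On the position, the blind forecast that the transition state would be late does not hold: judged by how far the bond changes have come, the transition state is central.

Next, look at the same carbon-carbon contact on the product side of the summit. There, at 75% of the stretch of the path in which the bonds change the electronic energy at B3LYP-D3(BJ)/def2-SVP in the gas phase is 52.6 kcal/mol above the minimum at the reactant end of the path, with C5-C3 at 1.79 Å (bond order 0.78).

Do the four bond changes come in separate phases? On the course of the path, the blind forecast that the path would run in one stage holds: along the path the bonds change in one stage.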